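Which groups sit on or next to the reacting atoms in `[CH:6]#[N+:9][CH2-:1].CC(C)/[CH:2]=[CH:4]/[N+](=O)[O-]>>CC(C)[C@H:2]1[CH2:1][N:9]=[CH:6][C@@H:4]1[N+](=O)[O-]`? C4 of the alkene carries the nitro group. C2, at the other end of the double bond, carries the isopropyl group. Each of these two carbons also bears one hydrogen. In the other molecule, C6 bears one hydrogen and C1 bears two.

The step drawn here, read from left to right, is a 1,3-dipolar cycloaddition of a nitrile ylide to an alkene.

What is each molecule? The left side holds two: the nitrile ylide, a chain of three atoms in the order C6, N9, C1, and the nitroalkene. The ylide has a carbon-nitrogen triple bond at its C6 end, a formal positive charge on N9 and a formal negative charge on C1. The right side holds one molecule, `CC(C)[C@H]1CN=C[C@@H]1[N+](=O)[O-]`, with a five-membered ring of four carbons and one nitrogen.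

Which bonds are new, and which are gone? C6-C4 forms and C1-C2 forms, joining the two ends of the ylide to the two alkene carbons. The drawing marks no bond that breaks. C4-C2 drops to a single bond. The carbon-nitrogen triple bond of the ylide appears as a double bond in the ring, and the ylide's two formal charges are gone.

What is new at the reacting carbons? C2 and C4 are stereocentres in the product, each with its configuration drawn.

The energies are electronic, in the gas phase; both levels are run on one set of geometries, from B3LYP-D3(BJ)/def2-SVP; a reaction energy is the difference between the separate, relaxed molecules of the two sides. This step's reaction energy reads -71.8 kcal/mol at M06-2X/def2-TZVP and -75.5 kcal/mol at ωB97M-V/def2-TZVP, a shift of -3.7 kcal/mol. In this class, with 262 steps counted, shifts run from -4.3 kcal/mol to -3.4 kcal/mol in eight cases of ten, with a median of -3.8 kcal/mol; among those counted, this step lies inside that span. For a further step in this class, the estimate of the reaction energy at ωB97M-V/def2-TZVP is the value at M06-2X/def2-TZVP less 3.8 kcal/mol; 0.5 kcal/mol is the margin, that span's farthest reach from its median; the margin tells how well the one level can stand in for the other in this class, not how accurate either is. On this step: -71.8 kcal/mol less 3.8 kcal/mol gives -75.6 kcal/mol; the calculation at ωB97M-V/def2-TZVP has -75.5 kcal/mol, a gap of 0.1 kcal/mol, inside the margin.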